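`Cn1nc[c:3]([Cl:4])c1-c1oc(C(=O)N[C@@H]2CNCC[C@H]2c2ccc(Cl)cc2)cc1Br.Fc1cc[c:1]([O-:2])cc1`

You have two bonds to watch here, C3-O2 and C3-Cl4, and this is the reaction that holds them: `Cn1nc[c:3]([Cl:4])c1-c1oc(C(=O)N[C@@H]2CNCC[C@H]2c2ccc(Cl)cc2)cc1Br.Fc1cc[c:1]([O-:2])cc1>>Cn1nc[c:3]([O:2][c:1]2ccc(F)cc2)c1-c1oc(C(=O)N[C@@H]2CNCC[C@H]2c2ccc(Cl)cc2)cc1Br.[Cl-:4]`. C3-O2 forms and C3-Cl4 breaks. What do you see at C3? It is a carbon of a five-membered ring that also holds two adjacent nitrogens, one of them bearing a methyl group. Its ring neighbour carries a second five-membered ring, with an oxygen in the ring and a bromine on it. And the attacker? O2 sits on C1 of the fluorinated benzene ring and carries the negative charge on the left of the arrow. On the right, Cl4 carries that charge as an anion of its own, and O2 bridges two rings.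

As drawn, the step is an attack of an anionic nucleophile on a halogen-bearing aromatic carbon.

How high is the saddle point between these two sides? In which kind of energy do you state that height? And from which zero do you count it?

Before any number, note that counting starts at the separated molecules, in gas-phase electronic energy, where nothing else is named. OrbMol v2 (a neural network potential) gave both energies and geometries.

How high, then? The saddle point shows a barrier of 8.4 kcal/mol in electronic energy above the separate molecules. The path was followed from a single starting conformer.

Now go on to the next kind of energy. The treatment of low modes after Grimme gives each vibration an entropy between that of a harmonic oscillator and that of a free rotor, the softer the vibration the closer to the rotor, while zero-point energy and enthalpy stay harmonic. With that treatment, the same saddle point shows a barrier of 23.6 kcal/mol in free energy (298 K, 1 atm, low modes treated after Grimme) above the separate molecules. Seen as a shift, free energy in place of electronic energy lifts the barrier from the separated molecules by 15.2 kcal/mol.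

Now the zero. Must you count from partners kept apart? You can also take the two partners as one pair, held in a single minimum. From that pair you get a barrier of 48.6 kcal/mol in electronic energy above the complex of the two partners. The electronic barrier is 40.2 kcal/mol higher from the complex of both partners than from the separated molecules. Beside it, the same pair gives a barrier of 47.9 kcal/mol in free energy above the complex of both partners.

What about the right-hand side of the arrow? This step has a 3.0 kcal/mol reaction energy in electronic energy between the minima at either end, where the products stay together as one complex (a count from the complex of the reactants, not from the isolated molecules). The potential aims to copy ωB97M-V with def2-TZVPD. One shift fitted to DFT on like steps lowered the energy of the saddle point by three tenths of a kcal/mol. Not drawn is a hydrogen bond at the start, from a hydrogen on nitrogen of the substrate to O2.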